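`C[C@@H:8](c1c(F)c(F)c(F)c(F)c1F)[OH:4].FC[CH:3]=[O:9]>>C[C:8](c1c(F)c(F)c(F)c(F)c1F)=[O:4].FC[CH2:3][OH:9]`

`C[C@@H:8](c1cccc(C(F)(F)F)c1)[OH:4].FC[CH:3]=[O:9]>>C[C:8](c1cccc(C(F)(F)F)c1)=[O:4].FC[CH2:3][OH:9]`

As drawn, from left to right, either reaction is an uncatalysed transfer of two hydrogens from an alcohol to a carbonyl group.

The single change between the two structures is the aryl ring on C8: pentafluorophenyl in the pentafluorophenyl member, 3-(trifluoromethyl)phenyl in the 3-(trifluoromethyl)phenyl member. Note to self: the rest of the drawing is common to both. The alcohol is secondary, with C8 carrying a methyl group, the aryl ring, H8 and the oxygen O4, and O4 carrying H4. The partner is fluoroacetaldehyde: C3 is the aldehyde carbon, double-bonded to O9 and joined to a fluoromethyl carbon.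

Same bond changes in both members. H8 passes from C8 to C3: H8-C8 breaks and H8-C3 forms. H4 passes from O4 to O9: O4-H4 breaks and H4-O9 forms. C8-O4 rises to a double bond, and C3-O9 drops to a single bond.

The changed group sits directly on C8, an atom that loses a bond; the ring carbon attached to C8 is itself no reacting atom. In the pentafluorophenyl ring, each of the five remaining ring carbons bears a fluorine. In the other ring, one trifluoromethyl group stands at the meta position, two ring bonds from the attachment carbon, and the four remaining ring carbons bear hydrogen.

Products: each member gives the methyl ketone of its own aryl ring, with O4 as the carbonyl oxygen, and both give the same fluoroalcohol, in which O9 is the hydroxyl oxygen.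

The numbers compared are electronic energies in the gas phase; no structure is optimised anew for either level: the geometries are those of B3LYP-D3(BJ)/def2-SVP; the two barriers have the same kind of zero: the separated molecules; no lower barrier is named where the two lie within 1.0 kcal/mol.

At B3LYP-D3(BJ)/def2-SVP one finds a barrier of 17.2 kcal/mol for the pentafluorophenyl member and of 13.2 kcal/mol for the 3-(trifluoromethyl)phenyl member; the gap is 4.0 kcal/mol, and the lower barrier is the 3-(trifluoromethyl)phenyl member's.

At B3LYP-D3(BJ)/def2-TZVP the barrier is 24.1 kcal/mol for the pentafluorophenyl member and 19.3 kcal/mol for the 3-(trifluoromethyl)phenyl member; between the two lies a gap of 4.8 kcal/mol, the 3-(trifluoromethyl)phenyl member being the lower.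

With the change of level the pentafluorophenyl member's barrier moves by +6.9 kcal/mol and the 3-(trifluoromethyl)phenyl member's by +6.1 kcal/mol; with its sign, as the 3-(trifluoromethyl)phenyl member's barrier less the pentafluorophenyl member's, the gap reads -4.0 kcal/mol and then -4.8 kcal/mol: a move of 0.8 kcal/mol.

Taking the counted pairs of the class together, 271 pairs of 267 reactions, a barrier's move has a median size of 5.6 kcal/mol, a gap's move one of 0.4 kcal/mol, and eight of ten gaps move by no more than 0.8 kcal/mol; where the gap is called at B3LYP-D3(BJ)/def2-SVP, in 163 pairs, the order holds at B3LYP-D3(BJ)/def2-TZVP in 129, turns in none and is too close to call in 34; this pair is one of those counted.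

Where a further pair of the class comes in, the gap at B3LYP-D3(BJ)/def2-SVP stands for the gap at B3LYP-D3(BJ)/def2-TZVP, give or take 0.8 kcal/mol in eight cases of ten; against a gap's 0.4 kcal/mol, a barrier's own median move is 5.6 kcal/mol: twice as much or more; how true either level is lies outside these numbers.

This pair's gap moves by 0.8 kcal/mol, within the allowance of 0.8 kcal/mol; and the order stands: the lower barrier is the 3-(trifluoromethyl)phenyl member's at B3LYP-D3(BJ)/def2-SVP and at B3LYP-D3(BJ)/def2-TZVP.

How often such an estimate holds was counted on some computed cases of the class; for further cases it may hold less often.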